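`C[C@H:8]1[C:2](=O)[O:6][CH2:3][CH:7]=[C:9]1F>>C/[CH:8]=[C:9](/F)[CH:7]=[CH2:3].O=[C:2]=[O:6]`

`C[C@@H:8]1[C:2](=O)[O:6][CH2:3][CH:7]=[C:9]1C(F)(F)F>>C/[CH:8]=[C:9](/C(F)(F)F)[CH:7]=[CH2:3].O=[C:2]=[O:6]`

The pair shown is made of two reactions of a single class: from left to right as drawn, a retro-hetero-Diels-Alder loss of carbon dioxide from a 3,6-dihydro-2-pyranone to a diene each time.

One group separates the two: on C9 the fluoro member has a fluorine atom, the trifluoromethyl member a trifluoromethyl group. The left-hand side of each reaction is a single molecule with a six-membered ring. Its ring atoms in sequence are C8, C2, O6, C3, C7 and C9. The right-hand side of each is two molecules: an open-chain diene holding C8, C9, C7 and C3, and carbon dioxide holding C2, O6 and the carbonyl oxygen of the ring.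

The bond changes are the same in both members. C8-C2 breaks. C3-O6 breaks. No new pair of atoms becomes bonded; what the right-hand side has in their place is double bonds between atoms already joined. C8-C9 rises to a double bond. C7-C3 rises to a double bond. O6-C2 rises to a double bond. C9-C7 drops to a single bond.

The changed group sits on C9 on both sides, and C9 is itself an atom whose bonds change: C8-C9 and C9-C7 both end there. On the right-hand side C9 is an inner carbon of the diene. Neither breaking bond touches C9, but C8, next to it, is one end of C8-C2. In the fluoro member the atom bonded to C9 is the fluorine itself; in the trifluoromethyl member it is the group's carbon, with the three fluorines one bond beyond it.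

For both members the reaction energy is taken between the separate, relaxed molecules of the two sides, right-hand side less left-hand side; what is compared throughout is the electronic reaction energy at B3LYP-D3(BJ)/def2-SVP; reactants and products keep their gas-phase structures, and the solvent model is applied to these in a single-point calculation; lower means more negative or less positive, and a lower member is named only where the two differ by more than 1.0 kcal/mol. Taken in the gas phase, the reaction energy is 0.2 kcal/mol in the fluoro member's case and 1.7 kcal/mol in the trifluoromethyl member's; the fluoro member's reaction energy is the lower of the two, by 1.5 kcal/mol. In a conductor-like polarizable continuum model of acetonitrile, 2.9 kcal/mol is computed as the reaction energy of the fluoro member, 4.7 kcal/mol as that of the trifluoromethyl member: the fluoro member is lower in reaction energy by 1.8 kcal/mol. Run the trifluoromethyl member's reaction forwards and the fluoro member's backwards, on paper: the energy of that exchange is the trifluoromethyl member's reaction energy less the fluoro member's. Putting the conductor-like model of acetonitrile in place of the gas phase shifts the fluoro member's reaction energy by +2.7 kcal/mol and the trifluoromethyl member's by +3.0 kcal/mol; with its sign, the difference is +1.5 kcal/mol before and +1.8 kcal/mol after the change, 0.3 kcal/mol apart. For 300 pairs from 247 reactions of the class, a pair's difference changes by a median of 0.5 kcal/mol, against 3.2 kcal/mol for a reaction energy alone, both as sizes; in eight pairs out of ten the change is 1.0 kcal/mol or less; ranking is possible in the gas phase for 215 pairs: in the conductor-like model of acetonitrile the ranking comes out the same in 198, opposite in 1, too close to call in 16; that count includes this pair. Looking ahead to the next pair of this class, no correction is applied: the difference in the gas phase is taken over in the conductor-like model of acetonitrile, and eight times out of ten that misses by 1.0 kcal/mol or less; of the 215 ranked pairs the ranking survives in 198; one reaction energy alone shifts by 3.2 kcal/mol in the median, at least double the 0.5 kcal/mol of a difference; the accuracy of the continuum model is not what these counts test. This pair's own difference changes by 0.3 kcal/mol between the two settings, within the rule's 1.0 kcal/mol; in the gas phase as in the conductor-like model of acetonitrile, the lower reaction energy belongs to the fluoro member.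

How often such an estimate holds was counted on some computed cases of the class; for further cases it may hold less often.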